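`CCCCC[S@@H+:2][Si-:5](C)C>>CCCCC[S:2][SiH:5](C)C`

`C[Si-:5](C)[S@@H+:2]CCc1cc(F)cc(F)c1>>C[SiH:5](C)[S:2]CCc1cc(F)cc(F)c1`

Each of the two reactions drawn here, read from left to right, is a shift of a hydrogen from sulfur to silicon in the Lewis adduct of a silylene with a single thiol molecule, the second half of the insertion into the S-H bond, computed in the gas phase.

The single change between the two structures is one group at the end of the sulfur substituent: the propyl member carries a propyl group there, and the 3,5-difluorophenyl member carries a 3,5-difluorophenyl group, a benzene ring with a fluorine atom at each of the two positions meta to its point of attachment. In each reactant, S2 has a formal positive charge and bears three atoms: H2, Si5 and a methylene carbon of the substituent. Si5 has a formal negative charge and bears two methyl groups beside S2. In both reactions the Si5-H2 bond forms and the S2-H2 bond breaks in the same step, and H2 passes from sulfur to silicon. The changed group stands on neither of these atoms, nor on a neighbour of one: two methylene carbons lie between it and S2. Each product is drawn with no formal charges. In it, S2 has two bonds, one to Si5 and one to the substituent, and Si5 has four, to two methyl groups, S2 and the former H2. The changed group stands in each product where it stood in the reactant.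

The energies at both levels rest on the geometries optimised at B3LYP-D3(BJ)/def2-SVP; which barrier is the lower is said only for gaps over 1.0 kcal/mol; both members' barriers are counted from the reactant at its lowest located minimum; the barriers are given in electronic energy, in the gas phase.

At B3LYP/def2-SVP one finds a barrier of 9.0 kcal/mol for the propyl member and of 11.1 kcal/mol for the 3,5-difluorophenyl member, a gap of 2.1 kcal/mol with the propyl member as the lower.

The propyl member's barrier stands at 10.3 kcal/mol and the 3,5-difluorophenyl member's at 8.4 kcal/mol at B3LYP-D3(BJ)/def2-SVP: the 3,5-difluorophenyl member has the lower barrier, by 1.9 kcal/mol.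

Between B3LYP/def2-SVP and B3LYP-D3(BJ)/def2-SVP the two barriers move by +1.3 kcal/mol (the propyl member) and -2.7 kcal/mol (the 3,5-difluorophenyl member); the gap, the 3,5-difluorophenyl member's barrier less the propyl member's, goes from +2.1 kcal/mol to -1.9 kcal/mol: a move of 4.0 kcal/mol.

Among 157 counted pairs that 136 reactions of the class form, a gap moves by 0.8 kcal/mol in the median where a barrier moves by 0.8 kcal/mol (sizes alone), and by 2.2 kcal/mol or less in eight pairs of ten; of the 72 pairs with a called gap at B3LYP/def2-SVP the order is the same at B3LYP-D3(BJ)/def2-SVP for 31, the other way round for 7 and too close to call for 34; the class's count takes in this pair too.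

Turning to a further pair of the class, the gap at B3LYP/def2-SVP stands for the gap at B3LYP-D3(BJ)/def2-SVP, give or take 2.2 kcal/mol in eight cases of ten; the barriers themselves move no further in this class: 0.8 kcal/mol in the median against 0.8 kcal/mol; the 2.2 kcal/mol comes from the spread of the gaps' moves and says nothing of the error of either level.

This pair's own move of the gap, 4.0 kcal/mol, lies beyond the 2.2 kcal/mol that covers eight cases of ten; the propyl member has the lower barrier at B3LYP/def2-SVP and the 3,5-difluorophenyl member at B3LYP-D3(BJ)/def2-SVP: the order turns.

How often such an estimate holds was counted on some computed cases of the class; for further cases it may hold less often.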